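Which bonds change in the step `c12[c:1]([O-:8])nc(N)nc2c(C[C@@H]2CCCO2)c[nH]1.C[CH2:3][Br:5]>>n1[c:1](c2c(nc1N)c(C[C@@H]1CCCO1)c[nH]2)[O:8][CH2:3]C.[Br-:5]`, what does its transition state look like, and how high is its barrier?

In the substrate `C1C[C@@H](Cc2c3c([c:1]([O-:8])nc(N)n3)[nH]c2)OC1`, the negatively charged O8 sits on C1, a carbon of a six-membered ring that also holds two ring nitrogens and an amino group. The neighbours of C1 in that ring are one ring nitrogen and one carbon shared with a fused five-membered ring. In the bromoethane `C[CH2:3][Br:5]`, C3 is a methylene carbon that carries Br5 and a methyl group. The drawn structures require that O8-C3 forms and C3-Br5 breaks. As drawn, the step is an SN2 attack on an alkyl halide by an aryloxide.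

From these structures the forecaster reasoned that the charge on O8 would spread into the ring nitrogens. O8 would then be a moderate nucleophile. The forecaster reasoned that bonding at O8 would cost the anion its delocalization. The methyl group on C3 should add a small penalty. The forecaster reasoned that attractive contacts between the partners would add to the climb. The forecaster also reasoned that the weakly basic oxygen would need real stretching of the carbon-bromine bond before it could bond. The forming carbon-oxygen bond should stay well longer than in the product.

As reference lengths, the calculation gives a C3-Br5 distance of 1.98 Å at the reactant end and an O8-C3 distance of 1.46 Å at the path's end. Now the geometry of the reacting atoms. The computed structure shows O8-C3 at 2.05 Å and C3-Br5 at 2.46 Å at the saddle point, with an angle O8-C3-Br5 of 163° in the transition state. On the forming bond, the blind guess of 2.00 Å for O8-C3 at the transition state came out 0.05 Å too short. The forecast of 2.37 Å for C3-Br5 was 0.09 Å too short.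

Charges and Wiberg bond orders are from GFN2-xTB. The reacting atoms carry an O8-C3 bond order of 0.32 in the transition state and a C3-Br5 bond order of 0.51, beside a C1-O8 bond order of 1.37. Which partner gives electrons? The substrate has given up charge at the saddle point, and the bromoethane has taken up charge at the transition state.

The energy comes last. Gas-phase electronic energy is meant, measured from the complex of both partners, except where stated. Both energies and geometries come from a neural network potential named OrbMol v2. For this step the computation gives a 15.9 kcal/mol barrier. The blind forecast of 16.0 kcal/mol for the barrier turned out 0.1 kcal/mol too high. The barrier rests on a single initial conformer. The potential mimics ωB97M-V with def2-TZVPD.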